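I start where the forecaster started, with the two drawn molecules and nothing else. The forecaster pictured the nitrogen bonding to the carbonyl carbon while the isopropyl group leaves and takes a hydrogen from nitrogen along. The forecaster reasoned that such a step should be costly, since a carbon-carbon sigma bond would have to be cut. It reasoned that the departing carbon would pass through a state with carbanionic character. The forecaster thought that nothing in the structure would stabilise that charge, and that the two methyl groups would make the leaving carbon still less willing to carry it. It thought that the hydroxy group would take something from the nucleophilicity of the nitrogen. From all this the forecaster expected a very costly climb, above what an ordinary carbonyl addition would ask. The forecaster judged the cleavage coupled to hydrogen delivery to be the hardest part of the motion, so it expected a late transition state. It expected the bond from nitrogen to the carbonyl carbon to be slightly beyond a normal single bond there, and it expected the new bond from carbon to hydrogen to be still stretched.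

Now I go through it myself, step by step. I fix the names. In the calculation, partner A is `[NH2:1]O`, which bears N1 and H1, and partner B is `C[CH:9](C)[CH:5]=O`, which bears C5 and C9. I write the whole change down as `C[CH:9](C)[CH:5]=O.O[NH2:1]>>C[CH2:9]C.O=[CH:5][NH:1]O`. I read the bonds off the drawing. C5-N1 forms. C9-H1 forms. N1-H1 breaks. C9-C5 breaks. The reacting atoms C5, N1, H1 and C9 make a ring of four atoms at the transition state. That is the frame. I commit to it and move on.

What does the geometry of the saddle point look like? I take the nitrogen bond as my starting point. The optimised structure has C5-N1 at 1.56 Å at the transition state. On this length: the forecast of 1.55 Å for C5-N1 came out 0.01 Å too short, which counts as a hit. For scale I note the end of the path, where I find C5-N1 at 1.35 Å at the product end of the path. Next is the hydrogen on its way to carbon. The saddle point shows C9-H1 at 1.47 Å at the transition state. The forecast of 1.40 Å for C9-H1 came out 0.07 Å too short, which counts as a hit. The two bonds that break are left. Here the computed geometry has N1-H1 at 1.26 Å and C9-C5 at 2.09 Å. They began from N1-H1 at 1.02 Å at the reactant end of the path and C9-C5 at 1.51 Å.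

Lengths are one measure. I want a second one. A convention comes with it: bond orders are Wiberg bond orders in the IAO basis and charges are IAO charges, at B3LYP-D3(BJ)/def2-SVP. Bond by bond, then. C5-N1 has made 61% of its change in bond order at the transition state. C9-C5 has made 58% of its change in bond order. N1-H1 has made 51% of its change in bond order. C9-H1 has made 31% of its change in bond order. I also check the charge that moves between the molecules, and partner A has given up 0.29 e of charge at the transition state. Then the mean over the ring: the four forming and breaking bonds have made 50% of their change in bond order on average at the transition state. Where does that place the saddle point on the path? The blind forecast that the transition state would be late does not hold: the transition state is central.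

Only the energy remains. I need a convention before any value: unless something else is named, an energy here is an electronic energy at ωB97M-V/def2-TZVP on geometries from B3LYP-D3(BJ)/def2-SVP in the gas phase, and a barrier is counted from the complex of the two partners. I look at the ends of the path, and the calculation finds a -6.1 kcal/mol reaction energy in electronic energy between the minima at the two ends of the path at ωB97M-V/def2-TZVP//B3LYP-D3(BJ)/def2-SVP in the gas phase. What does it cost to bend each molecule into shape? Here the electronic distortion energy of partner B at B3LYP-D3(BJ)/def2-SVP in the gas phase, 57.8 kcal/mol, is larger than that of partner A, 32.9 kcal/mol. Against that stands an electronic interaction energy of -35.0 kcal/mol between the two distorted partners at the transition state at B3LYP-D3(BJ)/def2-SVP in the gas phase. Now the climb itself. The step has a barrier of 70.9 kcal/mol in electronic energy above the complex of the two partners at ωB97M-V/def2-TZVP//B3LYP-D3(BJ)/def2-SVP in the gas phase. As for the height, the blind forecast of 62.0 kcal/mol for the barrier in electronic energy above the complex of the two partners at ωB97M-V/def2-TZVP//B3LYP-D3(BJ)/def2-SVP in the gas phase came out 8.9 kcal/mol too low.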